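Start with the two partners as drawn. The three-atom partner is `[CH:6]#[N+:9][NH-:1]`: C6 carries one hydrogen and a triple bond to N9, N9 has the positive formal charge, and N1 carries one hydrogen and the negative formal charge. The alkene is `C[C:5](C)=[CH:7]C1CC1`. Its double bond joins C5, which carries two methyl groups, to C7, which carries a hydrogen and a cyclopropyl ring. Both ends of the three-atom partner are small, while the two ends of the alkene look quite unlike each other.

There are two ways to pair these ends. One pairing is `[CH:6]#[N+:9][NH-:1].C[C:5](C)=[CH:7]C1CC1>>C[C:5]1(C)[CH:6]=[N:9][NH:1][C@@H:7]1C1CC1`, where C6-C5 forms and N1-C7 forms; this is the methyl-bearing carbon at carbon path. The other pairing is `[CH:6]#[N+:9][NH-:1].C[C:5](C)=[CH:7]C1CC1>>C[C:5]1(C)[NH:1][N:9]=[CH:6][C@@H:7]1C1CC1`, where C6-C7 forms and N1-C5 forms; this is the methyl-bearing carbon at nitrogen path. Either way, a five-membered ring appears, C5-C7 drops to a single bond and C6-N9 drops from a triple to a double bond.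

The forecaster reasoned that the alkene would set the choice. It thought that C6 was the electrophilic end of the three-atom partner and that the alkene's larger frontier coefficient sat on C7. The forecaster expected that C6-C7 would form first and most easily. Positive character should then build on C5, and the two methyl groups there should stabilize it. The forecaster argued that pushing C6 against the two methyl groups on C5 would be unfavourable, and that the compact N1 would approach that carbon instead. The forecaster judged that the methyl-bearing carbon at nitrogen path would have the lower barrier, and it guessed a figure for the gap.

What follows is electronic energy at ωB97M-V/def2-TZVP on geometries from B3LYP-D3(BJ)/def2-SVP in the gas phase, with each barrier counted from the separated molecules, wherever nothing else is named. The blind forecast that the methyl-bearing carbon at nitrogen path would have the lower barrier holds: the barrier in electronic energy above the separated molecules at ωB97M-V/def2-TZVP//B3LYP-D3(BJ)/def2-SVP in the gas phase on the methyl-bearing carbon at carbon path, 11.6 kcal/mol, is higher than that on the methyl-bearing carbon at nitrogen path, 10.3 kcal/mol. Now the size of the gap. The blind forecast of 3.0 kcal/mol for the gap by which the methyl-bearing carbon at nitrogen path would lie below the other, both barriers taken in electronic energy above the separated molecules at ωB97M-V/def2-TZVP//B3LYP-D3(BJ)/def2-SVP in the gas phase, came out 1.7 kcal/mol too large, which counts as a hit.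

The methyl-bearing carbon at nitrogen path is favoured over the methyl-bearing carbon at carbon path, of the paths computed: the barrier in electronic energy above the separated molecules at ωB97M-V/def2-TZVP//B3LYP-D3(BJ)/def2-SVP in the gas phase of the methyl-bearing carbon at carbon path lies 1.3 kcal/mol above that of the methyl-bearing carbon at nitrogen path.

Each path runs through one transition state, in which the reacting atoms form a ring of five atoms. By bond order is meant the Wiberg bond order in the IAO basis, by charge the IAO charge, at B3LYP-D3(BJ)/def2-SVP. The transition state is early in both paths, and the two paths are about the same in the mean share of their change in bond order that the two forming bonds have made, the charge on C6, the charge on N1 and the synchronicity, all at the transition state.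

That leaves the two alkene carbons to read. The calculation shows C5 with a charge of 0.05 e at the transition state of the methyl-bearing carbon at nitrogen path and C7 with a charge of -0.16 e. The other path has C5 with a charge of 0.01 e at the transition state of the methyl-bearing carbon at carbon path and C7 with a charge of -0.13 e.

Now the product side of the two paths. Here the reaction energy in electronic energy between the separate, relaxed molecules of the two sides at ωB97M-V/def2-TZVP//B3LYP-D3(BJ)/def2-SVP in the gas phase on the methyl-bearing carbon at nitrogen path, -68.4 kcal/mol, and that on the methyl-bearing carbon at carbon path, -67.6 kcal/mol, are about the same.

One check remains, on the method behind the geometries: the barrier in electronic energy above the separated molecules at B3LYP-D3(BJ)/def2-SVP in the gas phase on the methyl-bearing carbon at carbon path, 8.0 kcal/mol, is higher than that on the methyl-bearing carbon at nitrogen path, 6.9 kcal/mol.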